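`COC[C-:5]([CH:3]=[CH2:8])[N+:9]#[C:6]C`

A methoxymethyl group and a vinyl group sit on C5, and a methyl group sits on C6, in the step `COC[C-:5]([CH:3]=[CH2:8])[N+:9]#[C:6]C>>COC[C:5]1=[CH:3][CH2:8][C:6](C)=[N:9]1`. The step drawn here, read from left to right, is a 1,5-electrocyclisation of a C-vinyl nitrile ylide. The reactant, `COC[C-:5]([CH:3]=[CH2:8])[N+:9]#[C:6]C`, is an open chain with no ring. C5 carries the formal negative charge and has three neighbours: the methylene carbon of the methoxymethyl group, C3 and N9. N9 carries the formal positive charge and is triply bonded to C6. C3 bears one hydrogen and is doubly bonded to C8, a terminal methylene carbon with two hydrogens. C6 bears no hydrogen; its neighbours are N9 and the carbon of the methyl group. Traced through the reactant, the atoms that take part run in an unbranched line: C8, C3, C5, N9, C6. The two ends of that line, C8 and C6, share no bond in the reactant. In the step, C6-C8 forms, and no bond breaks outright. C3-C8 drops to a single bond, C5-C3 rises to a double bond, and C6-N9 drops to a double bond. C5-N9 is drawn as a single bond on both sides of the arrow. No hydrogen changes its atom. The product, `COC[C:5]1=[CH:3][CH2:8][C:6](C)=[N:9]1`, has a new five-membered ring of four carbons and one nitrogen, closed by C6-C8, and carries no formal charge; C8 is now a ring methylene between C3 and C6, while C5 keeps the methoxymethyl group and C6 the methyl group. Counted from the reactant at its lowest located minimum: electronic energies, gas phase, geometries from B3LYP-D3(BJ)/def2-SVP throughout. This step's barrier is 13.4 kcal/mol at M06-2X/def2-TZVP and 10.1 kcal/mol at ωB97M-V/def2-TZVP: it moves by -3.3 kcal/mol. In its class, 65 steps computed alike, the same change comes to -2.8 kcal/mol in the median and to between -3.2 kcal/mol and -2.6 kcal/mol in eight of ten: this step lies under the lower end of that span. For a next step of this class computed alike: add the class's median to the barrier at M06-2X/def2-TZVP and allow for 0.4 kcal/mol: in eight of ten or more of these steps the sum lay that near the barrier at ωB97M-V/def2-TZVP. This step's own sum, 10.6 kcal/mol, misses its barrier at ωB97M-V/def2-TZVP by 0.5 kcal/mol: more than the allowance; taken as it is, the barrier at M06-2X/def2-TZVP misses that at ωB97M-V/def2-TZVP by 3.3 kcal/mol; this step is itself among the 65 steps counted.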